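`C[Si:7](C)(C)[C@@H:4]1[CH:5]=[CH:6][CH:8]=[C:2]1c1ncco1`

Two paths leave the same starting structures, a five-membered carbon ring that bears a trimethylsilyl group on C4 and an oxazole ring on C2, drawn as `C[Si:7](C)(C)[C@@H:4]1[CH:5]=[CH:6][CH:8]=[C:2]1c1ncco1` for path 1 and `C[Si:7](C)(C)[C@H:4]1[CH:5]=[CH:6][CH:8]=[C:2]1c1ncco1` for path 2. These two drawings are mirror images, and either enantiomer can take either path. C4 carries a hydrogen as well as the silicon, and its two neighbours in the ring are C5 and C2. In both paths the Si7-C4 bond breaks and the silicon moves to a neighbouring ring carbon. What differs is the neighbour.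

On path 1, Si7-C5 forms: `C[Si:7](C)(C)[C@@H:4]1[CH:5]=[CH:6][CH:8]=[C:2]1c1ncco1>>C[Si:7](C)(C)[C@H:5]1[CH:4]=[C:2](c2ncco2)[CH:8]=[CH:6]1`. C4-C2 and C6-C8 rise to double bonds, while C5-C6 and C8-C2 drop to single bonds. C5 ends up carrying hydrogen and silicon, and C2 keeps the oxazole ring and a double bond, now to C4. On path 2, Si7-C2 forms: `C[Si:7](C)(C)[C@H:4]1[CH:5]=[CH:6][CH:8]=[C:2]1c1ncco1>>C[Si:7](C)(C)[C@@:2]1(c2ncco2)[CH:4]=[CH:5][CH:6]=[CH:8]1`. C4-C5 and C8-C6 rise to double bonds, while C2-C8 and C6-C5 drop to single bonds. Here C2 ends up with the silicon and the oxazole ring on the same carbon.

Both products keep two double bonds in the ring. How long are the two silicon-carbon contacts at each transition state? How high is each barrier above the common zero, and which path has the lower one? In what do the two transition states differ?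

The saddle point of the shift to C5 shows lengths of 2.20 Å for Si7-C5 and 2.23 Å for Si7-C4 at the transition state of path 1. The shift to C2 passes through a saddle point with lengths of 2.25 Å for Si7-C2 and 2.24 Å for Si7-C4 at the transition state of path 2.

Now the heights. What follows is electronic energy at ωB97M-V/def2-TZVP on geometries from B3LYP-D3(BJ)/def2-SVP in the gas phase wherever nothing else is named, with each barrier counted from the reactant at its lowest located minimum. In the calculation, going from path 1 to path 2 raises the barrier in electronic energy above the reactant at its lowest located minimum at ωB97M-V/def2-TZVP//B3LYP-D3(BJ)/def2-SVP in the gas phase by 1.6 kcal/mol, from 12.4 kcal/mol to 14.0 kcal/mol. On these barriers, path 1 is favoured over path 2, of the paths computed.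

How far has each shift come? Charges are IAO charges and bond orders are Wiberg bond orders in the IAO basis, at B3LYP-D3(BJ)/def2-SVP. The transition state is central in both paths, and Si7-C4 and Si7-C5 are about equally far along at the transition state of path 1. For the carbon that the silicon leaves, the two paths are about the same in the Si7-C4 distance, the charge on Si7 and the charge on C4, all at the transition state.

The paths part at the carbon that receives the silicon: a ring carbon bearing hydrogen on one path, the ring carbon bearing the oxazole ring on the other. The saddle point of path 1 has C5 with a charge of -0.24 e at the transition state of path 1, and that of path 2 has C2 with a charge of -0.12 e at the transition state of path 2.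

Beyond the saddle points lie the two products, `C[Si](C)(C)[C@@H]1C=CC(c2ncco2)=C1` and `C[Si](C)(C)C1(c2ncco2)C=CC=C1`. For these two, the reaction energy in electronic energy between the separate, relaxed molecules of the two sides at ωB97M-V/def2-TZVP//B3LYP-D3(BJ)/def2-SVP in the gas phase on path 2, 4.2 kcal/mol, is higher than that on path 1, 1.2 kcal/mol. A second pair of barriers stands beside the first: the barrier in electronic energy above the reactant at its lowest located minimum at B3LYP-D3(BJ)/def2-SVP in the gas phase on path 2, 16.8 kcal/mol, is higher than that on path 1, 15.1 kcal/mol.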